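`C[C:9]1=[CH:1][CH2:6][S:4](=O)(=O)[CH2:2][CH:8]=[C:3]1c1ncco1>>C/[C:9]([CH:1]=[CH2:6])=[C:3](\c1ncco1)[CH:8]=[CH2:2].O=[S:4]=O` and `C[C:9]1=[CH:1][CH2:6][S:4](=O)(=O)[CH2:2][CH:8]=[C:3]1C(F)F>>C/[C:9]([CH:1]=[CH2:6])=[C:3](\C(F)F)[CH:8]=[CH2:2].O=[S:4]=O`.

Read from left to right, both reactions drawn here are of one class: each is a cheletropic loss of sulfur dioxide from a 2,7-dihydrothiepine 1,1-dioxide to a hexa-1,3,5-triene whose middle double bond is cis along the chain.

The same seven-membered ring stands at the centre of the oxazol-2-yl member and the difluoromethyl member: six carbons and one sulfur, with S4 carrying two oxygens and sitting between the methylene carbons C6 and C2. Going round from C6, the ring runs through C1, C9, C3 and C8 to C2, with double bonds at C1-C9 and C3-C8. A methyl group sits on C9 in both.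

In both reactions C6-S4 breaks and C2-S4 breaks, and the sulfur leaves the ring with its two oxygens. No new pair of atoms becomes bonded. The carbon chain left behind shifts its double bonds: C1-C9 drops to a single bond, and so does C3-C8, while C6-C1 rises to a double bond, as do C9-C3 and C8-C2.

The one change is the group on C3. In the oxazol-2-yl member it is a five-membered oxazole ring holding one oxygen and one nitrogen, joined to C3 through the carbon between those two. In the difluoromethyl member it is a single carbon carrying two fluorines and one hydrogen. C3 has no bond to sulfur and keeps its three neighbours: C9, C8 and the group. It does stand in C9-C3 and C3-C8, and its neighbour C8 is bonded to C2, one of the two carbons that lose sulfur.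

Each reaction gives two products: sulfur dioxide and an open carbon chain with methylene ends at C6 and C2, the methyl group on C9 and the changed group on C3.

The barriers are told at B3LYP-D3(BJ)/def2-SVP, in the gas phase, all of them; the zero of both barriers is the reactant at its lowest located minimum; the geometries come from B3LYP-D3(BJ)/def2-SVP for both kinds of energy, the harmonic frequencies from the same level; a gap is called only where it is larger than 1.0 kcal/mol; 298.15 K and 1 atm, ideal gas, are the conditions of the free energies.

In electronic energy the calculation gives 22.7 kcal/mol for the oxazol-2-yl member and 23.5 kcal/mol for the difluoromethyl member: 0.8 kcal/mol apart, and so too close to call.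

In free energy the barrier is 17.1 kcal/mol for the oxazol-2-yl member and 18.8 kcal/mol for the difluoromethyl member; the oxazol-2-yl member's is the lower by 1.7 kcal/mol.

Going from electronic energy to free energy, the barrier of the oxazol-2-yl member moves by -5.6 kcal/mol, that of the difluoromethyl member by -4.7 kcal/mol; the gap between the two, counted as the difluoromethyl member's barrier less the oxazol-2-yl member's, changes from +0.8 kcal/mol to +1.7 kcal/mol, by 0.9 kcal/mol.

Over 128 counted pairs, made of 92 reactions of this class, a barrier's move has a median size of 4.3 kcal/mol, a gap's move one of 0.4 kcal/mol, and eight of ten gaps move by no more than 0.8 kcal/mol; where the gap is called in electronic energy, in 67 pairs, the order holds in free energy in 53, turns in none and is too close to call in 14; the count holds this pair too.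

Turning to a further pair of the class, take the gap in electronic energy as the estimate of the gap in free energy, usually to within 0.8 kcal/mol; the barriers themselves move at least twice as far: 4.3 kcal/mol in the median against 0.4 kcal/mol; how true the harmonic treatment is lies outside these numbers.

Here the gap moves by 0.9 kcal/mol and so lies beyond the 0.8 kcal/mol that eight of ten keep; too close to call in electronic energy, the pair's order is called in free energy: the oxazol-2-yl member has the lower barrier.

How often such an estimate holds was counted on some computed cases of the class; for further cases it may hold less often.

With the geometries unchanged, a better level, ωB97M-V/def2-TZVP, gives electronic barriers of 40.0 kcal/mol for the oxazol-2-yl member and 40.3 kcal/mol for the difluoromethyl member.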